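`C/[CH:5]=[N+:3](/C)[O-:8].O=C1OC[CH:7]=[CH:4]1>>C[C@@H:5]1[N:3](C)[O:8][C@@H:4]2C(=O)OC[C@H:7]12`

`CC(=O)/[CH:5]=[N+:3](/C)[O-:8].O=C1OC[CH:7]=[CH:4]1>>CC(=O)[C@@H:5]1[N:3](C)[O:8][C@@H:4]2C(=O)OC[C@H:7]12`

Taken from left to right as drawn, each of the two reactions is a 1,3-dipolar cycloaddition of a nitrone to an alkene.

The alkene partner is the same in the methyl member and the acetyl member: a lactone ring of five atoms with a double bond between C7 and C4, where C4 is bonded to the ring's carbonyl carbon and C7 to its methylene carbon. The nitrone core is shared as well: C5 is double-bonded to N3, and N3 carries a methyl group and O8, with a formal plus charge on N3 and a formal minus charge on O8. That is the left-hand side, two separate molecules. The right-hand side of each reaction is one molecule with two fused rings of five atoms. Two bonds form: C5-C7 and O8-C4. They close a new ring of C5, N3, O8, C4 and C7, which shares C7-C4 with the lactone. C5-N3 drops to a single bond, C7-C4 drops to a single bond, and the formal charges are gone. The one change between the members is the group on C5: a methyl group in the methyl member, an acetyl group in the acetyl member. On the left-hand side that group stands on the double-bonded carbon of the nitrone; on the right-hand side it stands on the ring carbon C5, bonded to N3 and C7. On both sides it is directly on an atom whose bonds change.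

Both reaction energies are defined alike: the difference between the separate, relaxed molecules of the two sides, with the left-hand side subtracted; the same structures, those optimised at B3LYP-D3(BJ)/def2-SVP, are used at both levels; lower means further towards the negative; at 1.0 kcal/mol or less apart, two reaction energies are too close to call; only the level changes; the reaction energies stay electronic and in the gas phase.

The methyl member has a reaction energy of -24.0 kcal/mol at B3LYP-D3(BJ)/def2-SVP, the acetyl member one of -21.6 kcal/mol; the methyl member's reaction energy is the lower of the two, by 2.4 kcal/mol.

At B3LYP-D3(BJ)/def2-TZVP the reaction energy of the methyl member is -15.9 kcal/mol and that of the acetyl member -14.3 kcal/mol; the difference comes to 1.6 kcal/mol, and the lower value belongs to the methyl member.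

The difference, the acetyl member's reaction energy less the methyl member's, is what a formal exchange would cost or give: the acetyl member's reaction forwards together with the methyl member's backwards.

Putting B3LYP-D3(BJ)/def2-TZVP in place of B3LYP-D3(BJ)/def2-SVP shifts the methyl member's reaction energy by +8.1 kcal/mol and the acetyl member's by +7.3 kcal/mol; the difference reads +2.4 kcal/mol at B3LYP-D3(BJ)/def2-SVP and +1.6 kcal/mol at B3LYP-D3(BJ)/def2-TZVP and so changes by 0.8 kcal/mol.

The count for this class covers 542 pairs built from 654 reactions: a reaction energy shifts by 7.4 kcal/mol in the median, a difference by 0.6 kcal/mol (sizes only); eight in ten differences change by 1.2 kcal/mol at most; a lower member can be named at B3LYP-D3(BJ)/def2-SVP in 389 pairs: at B3LYP-D3(BJ)/def2-TZVP the same member is lower in 358, the other in none, and the call is too close in 31; this pair is one of the pairs counted for the class.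

Given a further pair from this class, estimate the difference at B3LYP-D3(BJ)/def2-TZVP by the one at B3LYP-D3(BJ)/def2-SVP; eight times out of ten the two lie within 1.2 kcal/mol; the ranking is kept in 358 of 389 ranked pairs; a difference changes by 0.6 kcal/mol in the median, a reaction energy on its own shifts by 7.4 kcal/mol: at least twice as much; agreement between the two settings is counted; the accuracy of either level is a separate matter.

This pair: a change of 0.8 kcal/mol in the difference, within the 1.2 kcal/mol that covers eight pairs in ten; and the methyl member keeps the lower reaction energy from B3LYP-D3(BJ)/def2-SVP to B3LYP-D3(BJ)/def2-TZVP.

How often such an estimate holds was counted on some computed cases of the class; for further cases it may hold less often.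

The reaction energies are better taken from ωB97M-V/def2-TZVP, which on the same geometries gives -27.0 kcal/mol for the methyl member and -27.2 kcal/mol for the acetyl member. By those values the two reaction energies are too close to rank.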